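The question is how far along its path the saddle point of the step `O=c1o[cH:1][cH:7][cH:8][cH:5]1.COC(=O)[C:9]#[C:4]C(F)(F)F>>COC(=O)[C:9]1=[C:4](C(F)(F)F)[C@H:5]2C(=O)O[C@@H:1]1[CH:7]=[CH:8]2` lies, and where that places the step among others of its class. Two bonds have to be made, C5-C4 and C1-C9, and none has to be broken outright. Four further bonds change order: C8-C7, C5-C8, C7-C1 and C4-C9. As drawn, from left to right, this step is a Diels-Alder reaction of a 2-pyrone with an alkyne.

The pyrone `O=c1[cH:5][cH:8][cH:7][cH:1]o1` is a six-membered ring of five carbons and one oxygen, with a carbonyl group on the carbon beside that oxygen. Going round the ring from the oxygen, the remaining atoms are C1, C7, C8 and C5, and C5 is bonded to the carbonyl carbon. Each of these four carbons bears one hydrogen. The reacting atoms of the pyrone are C1, joined to the ring oxygen, and C5, joined to the carbonyl carbon. C7 and C8, between them, gain no new partner.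

The alkyne `COC(=O)[C:9]#[C:4]C(F)(F)F` has a triple bond between C9 and C4 and one substituent at each end. C9 bears a methyl ester group, attached through its carbonyl carbon, and C4 bears a trifluoromethyl group. Neither alkyne carbon bears a hydrogen.

The new bonds pair these ends in one way as drawn. C5, the ring carbon beside the carbonyl group, is joined to C4, the carbon with the trifluoromethyl group. C1, the ring carbon beside the oxygen, is joined to C9, the carbon with the ester group. Along the pyrone, C5-C8 and C7-C1 each drop to a single bond, and C8-C7 rises to a double bond. C4-C9, a triple bond in the alkyne, stands as a double bond in the product, with the ester group still on C9 and the trifluoromethyl group still on C4.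

The product `COC(=O)[C:9]1=[C:4](C(F)(F)F)[C@@H:5]2[CH:8]=[CH:7][C@H:1]1OC2=O` is bridged. C1 and C5 are its bridgehead carbons, each with its hydrogen, and three two-atom bridges link them: C7 and C8 with their double bond, C9 and C4 with theirs, and the ring oxygen and carbonyl carbon of the lactone.

Energies are electronic, at B3LYP-D3(BJ)/def2-SVP in the gas phase, counted from the complex of the two partners; how far a bond has come means the share made of its change in Wiberg bond order between the path's two ends. The step has a barrier of 19.0 kcal/mol and a reaction energy of -37.1 kcal/mol. At the saddle point C5-C4 measures 2.15 Å (bond order 0.36) and C1-C9 measures 2.33 Å (bond order 0.26). 32%: so far, on the mean, the two forming bonds have come at the saddle point; over 157 steps of the class, computed alike, the median is 33%, and the middle eight tenths run from 31% to 35%: this step lies at the lower edge of that span, within a point of its end. Of these steps the half with a reaction energy of -31.9 kcal/mol or under has its saddle points at a median of 32%, the other half at 34%: in this class the bonds have come less far at the saddle points of the more downhill steps; this step is of the more downhill half. Its class beside two others computed alike, in the order of their median reaction energies; each gives that median and the median of how far the bonds have come at the saddle points: a reduction of a carbonyl group by a borane (hydride from boron to carbon), 143 steps: -41.0 kcal/mol, 31%; this step's class, 157 steps: -31.9 kcal/mol, 33%; a loss of dihydrogen from a cyclohexa-1,4-diene to an arene, 83 steps: -2.6 kcal/mol, 48%. A next step of this step's class has 2 points to allow for around the class's median: eight of ten or more of its steps keep within that; less far the more downhill that next step is.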